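The bonds to make and break can be read off `c1cc[c:7]([CH-:2][O:9][CH2:6][C:3](C2CC2)=[CH2:5])cc1>>c1cc[c:7]([C@@H:2]([CH2:5][C:3](C2CC2)=[CH2:6])[O-:9])cc1`: C5-C2 forms and C6-O9 breaks. On the left stands an ether with a negative charge drawn on C2, the carbon bonded to the phenyl ring at C7. O9 links C2 to C6, a methylene carbon, and C6 is joined to C3, which bears the cyclopropyl group and a double bond out to the methylene end, C5. Walk along that chain and you pass C2, O9, C6, C3 and C5 in turn, so the two atoms that have to bond are its two ends.

On the right, the three carbons C6, C3 and C5 are still joined in that sequence, but the unit is attached the other way round: it was held to oxygen through C6, and now it is held to C2 through C5. C3-C6 rises to a double bond and C5-C3 drops to a single bond, so the alkene shifts one carbon along the chain. O9 stays on C2 on both sides of the arrow. In the product it carries the negative charge as an alkoxide. C2 now holds four different groups: hydrogen, phenyl, oxygen and the methylene carbon C5. The phenyl ring and the three-membered ring are drawn intact on both sides. One anion goes in and one anion comes out, with nothing added and nothing lost, so the whole change happens inside a single molecule. What I want from the calculation is plain: how high is the barrier for this step?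

Energies are electronic, at B3LYP-D3(BJ)/def2-SVP; the barrier is counted from the minimum at the reactant end of the path; each number in a solvent rests on single points at the gas-phase geometries and is set against the gas phase; 0.5 kcal/mol or less counts as about the same. For this rearrangement the calculation gives a barrier of 4.0 kcal/mol in the gas phase. With the conductor-like model, acetonitrile raises the barrier by 2.9 kcal/mol; toluene raises it by 1.6 kcal/mol. With SMD, acetonitrile raises the barrier by 3.7 kcal/mol; toluene raises it by 1.9 kcal/mol. The two continuum models part most for acetonitrile: SMD gives a barrier 0.8 kcal/mol higher than the conductor-like model. Charges are IAO charges. The labelled atoms are C2, the carbanion carbon; C7, the phenyl ring carbon bonded to it; O9, the ether oxygen; C6, the methylene carbon on that oxygen; C3, the alkene carbon with the cyclopropyl group; and C5, the methylene end of the alkene; at these atoms C5-C2 forms, C6-O9 breaks, C3-C6 rises to a double bond and C5-C3 drops to a single bond. Signs aside, the labelled atoms bear about as much charge at the transition state as at the reactant end of the path. Take 100 steps computed alike whose labelled atoms bear about as much charge, signs aside, at the transition state: acetonitrile in the conductor-like model lowers the barrier in 51 of them, leaves it about the same in 33 and raises it in 16; this step is among the 16 with the higher barrier; in SMD acetonitrile raises this step's barrier.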